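Reactant end of the path, two separate molecules, drawn like this: `CCC(=O)[N-:3][N+:1](C)=[CH2:7].CS[C:4]#[CH:9]>>CCC(=O)[N:3]1[N:1](C)[CH2:7][CH:9]=[C:4]1SC`.

The step drawn here, read from left to right, is a 1,3-dipolar cycloaddition of an azomethine imine to an alkyne.

Reading the left side atom by atom. N3 carries the propanoyl group and a formal negative charge. N1, its neighbour, carries a methyl group, a formal positive charge and a double bond to C7, a methylene end with two hydrogens. In the alkyne `[CH:9]#[C:4]SC`, C4 bears the sulfur with its methyl group, and C9 is the terminal carbon with its one hydrogen.

Now the right side. The product `CCC(=O)[N:3]1[C:4](SC)=[CH:9][CH2:7][N:1]1C` holds a five-membered ring with both nitrogens in it. Two bonds form: C7-C9 and N3-C4. C7-N1 drops to a single bond. C9-C4 is drawn triple on the left and double on the right. In the product, C4 carries the sulfur and N3, C9 keeps its one hydrogen, and C7 sits between N1 and C9. The propanoyl group stays on N3 and the methyl group stays on N1 on both sides of the arrow.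

Conventions for these notes: energies are given in electronic energy at B3LYP-D3(BJ)/def2-SVP in the gas phase and a barrier is counted from the complex of the two partners, unless something else is named. Also, by bond order is meant the Wiberg bond order in the IAO basis, by charge the IAO charge.

On to the path. The atoms to watch are C7 and C9, and beside them N3 and C4. 25% into the stretch of the path in which the bonds change, the electronic energy at B3LYP-D3(BJ)/def2-SVP in the gas phase stands at 7.8 kcal/mol above the complex of the two partners; C7-C9 is 2.23 Å long (bond order 0.26), N3-C4 is 2.51 Å long (0.15).

How high is the climb? The calculation gives a barrier of 7.9 kcal/mol at B3LYP-D3(BJ)/def2-SVP in the gas phase, in electronic energy, above the complex of the two partners. Beside it stands a barrier of 11.8 kcal/mol at ωB97M-V/def2-TZVP//B3LYP-D3(BJ)/def2-SVP in the gas phase, in electronic energy, above the complex of the two partners.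

Where does the transition state lie? The transition state comes at 29% of the stretch of the path in which the bonds change.

How far have the bond changes come there? Judged by how far the bond changes have come at the transition state, 25% on average (under 40% early, over 60% late), the transition state is early; the per cent of the stretch says where it lies on the way, which is another measure.

Which of the two new bonds has come further at that saddle point? At the transition state, C7-C9 is further along than N3-C4.

Do C7-C9 and N3-C4 change together or one after the other? Along the path N3-C4 lags behind C7-C9. Bond by bond, C7-C9 has made half of its change by 38% of the stretch of the path in which the bonds change, and N3-C4 has made half of its change by 64% of that stretch. For the record, the path has a single stage.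

Next, look at N3 and C4 once more, with C7 and C9 beside them: 74% into the stretch of the path in which the bonds change, the electronic energy at B3LYP-D3(BJ)/def2-SVP in the gas phase stands at 17.4 kcal/mol below the complex of the two partners; C7-C9 is 1.56 Å long (bond order 0.94), N3-C4 is 1.97 Å long (0.65).

The path goes on beyond the point at 74% of that stretch: the energy there is still 39.9 kcal/mol above the minimum at the product end of the path. The calculation gives a reaction energy of -57.3 kcal/mol at B3LYP-D3(BJ)/def2-SVP in the gas phase, in electronic energy, between the minima at the two ends of the path.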